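Bonds to sort out in `FC(F)(F)[C:5](=[CH2:7])[CH-:6][N+:8]#[C:2]c1ccccc1Cl>>FC(F)(F)[C:5]1=[CH:6][N:8]=[C:2](c2ccccc2Cl)[CH2:7]1`: C2-C7 has to form, and nothing is drawn as breaking. C7 is the methylene end of the vinyl arm and C2 is the carbon carrying the chlorophenyl ring; the trifluoromethyl group stands on C5, next to both C7 and C6. Formal charges as drawn: minus on C6, plus on N8. As drawn, from left to right, this step is a 1,5-electrocyclisation of a C-vinyl nitrile ylide. The drawn product holds a five-membered ring.

The rest is bookkeeping in the drawing: C5-C7 drops to a single bond, C6-C5 rises to a double bond, and C2-N8 goes from triple to double. Open points: does all this happen in one go, or with a pause along the way? How far apart are the two ends of the new bond at the saddle point, how far has each bond moved there, and does either end carry a different charge by then?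

The path runs in one stage. The saddle point has C2-C7 measuring 2.44 Å at the transition state, against C2-C7 measuring 1.52 Å at the product end of the path. For what comes next, the charges are IAO charges and the bond orders are of Wiberg's kind, in the IAO basis, at B3LYP-D3(BJ)/def2-SVP. The new bond stands at a bond order of 0.32 for C2-C7 at the transition state, and C2-C7 has made 25% of its change in bond order. Along the old skeleton the optimised structure has a bond order of 1.55 for C5-C7, a bond order of 1.30 for C6-C5 and a bond order of 1.86 for C2-N8. The link between C6 and the nitrogen is drawn single on both sides, and it shows a bond order of 1.41 for C6-N8.

Now the charges at the ends of the new bond. The aryl-bearing end has a charge of 0.04 e on C2 at the reactant end of the path and then a charge of 0.05 e on C2 at the transition state. The methylene end has a charge of -0.30 e on C7 at the reactant end of the path and then a charge of -0.31 e on C7 at the transition state.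

Where on the path does this structure lie? The transition state is early.

How high is it, and where does the step end? For the energies, what follows is electronic energy at ωB97M-V/def2-TZVP on geometries from B3LYP-D3(BJ)/def2-SVP in the gas phase, with each barrier counted from the reactant at its lowest located minimum, wherever nothing else is named. The climb comes out as a barrier of 8.8 kcal/mol above the reactant at its lowest located minimum, in electronic energy at ωB97M-V/def2-TZVP//B3LYP-D3(BJ)/def2-SVP in the gas phase. The step closes with a reaction energy that comes to -52.1 kcal/mol between the reactant and the product, each at its lowest located minimum, in electronic energy at ωB97M-V/def2-TZVP//B3LYP-D3(BJ)/def2-SVP in the gas phase.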